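I start with the drawing: `C[c:5]1o[c:7](C)[cH:3][cH:9]1.Clc1ccccc1[CH:6]=[O:2]>>C[C@:5]12O[C@:7](C)([CH:3]=[CH:9]1)[O:2][C@H:6]2c1ccccc1Cl`. C5 and C7 are the two ring carbons next to the ring oxygen, and each carries a methyl group. C9 and C3 lie between them, and each carries a hydrogen. C6 is the aldehyde carbon. It bears the benzene ring with a chlorine next to the point of attachment. O2 is the carbonyl oxygen on C6.

Now the bonds. C5-C6 forms. C7-O2 forms. C6-O2 drops to a single bond. C9-C3 rises to a double bond. C5-C9 and C3-C7 drop to single bonds.

The step drawn here, read from left to right, is a hetero-Diels-Alder reaction of a diene with a heterodienophile.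

The saddle point and the minima on both sides were optimised at B3LYP-D3(BJ)/def2-SVP in the gas phase. That saddle point is exo, and its reacting atoms form a ring of six atoms. Every other level here is a single point on those geometries. How high is the barrier at each level? How far does each level stand from the geometry's own level? What sign does the reaction energy take at each?

Unless something else is named, barriers are counted from the separated molecules and given in electronic energy, in the gas phase, at B3LYP-D3(BJ)/def2-SVP.

I take the shifts first. I begin with the other basis set for the same functional. With B3LYP-D3(BJ)/def2-SVP as the reference, B3LYP-D3(BJ)/6-31G(d)//B3LYP-D3(BJ)/def2-SVP moves the barrier, counted from the separated molecules, by no more than 0.3 kcal/mol, in electronic energy in the gas phase: the two values count as about the same. Next comes a different functional on the same basis set. With B3LYP-D3(BJ)/def2-SVP as the reference, PBE0-D3(BJ)/def2-SVP//B3LYP-D3(BJ)/def2-SVP gives a barrier, counted from the separated molecules, that is 4.0 kcal/mol lower, in electronic energy in the gas phase. Then I turn to the two levels that share a basis set of their own. With B3LYP-D3(BJ)/def2-SVP as the reference, M06-2X/def2-TZVP//B3LYP-D3(BJ)/def2-SVP gives a barrier, counted from the separated molecules, that is 2.1 kcal/mol higher, in electronic energy in the gas phase. With B3LYP-D3(BJ)/def2-SVP as the reference, ωB97M-V/def2-TZVP//B3LYP-D3(BJ)/def2-SVP moves the barrier, counted from the separated molecules, by no more than 0.4 kcal/mol, in electronic energy in the gas phase: the two values count as about the same.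

Now the barriers themselves, in that order. My reference is a barrier that comes to 18.8 kcal/mol above the separated molecules, in electronic energy at B3LYP-D3(BJ)/def2-SVP in the gas phase. Beside it I write a barrier that comes to 18.5 kcal/mol above the separated molecules, in electronic energy at B3LYP-D3(BJ)/6-31G(d)//B3LYP-D3(BJ)/def2-SVP in the gas phase. Then comes a barrier that comes to 14.8 kcal/mol above the separated molecules, in electronic energy at PBE0-D3(BJ)/def2-SVP//B3LYP-D3(BJ)/def2-SVP in the gas phase. The third single point delivers a barrier that comes to 20.9 kcal/mol above the separated molecules, in electronic energy at M06-2X/def2-TZVP//B3LYP-D3(BJ)/def2-SVP in the gas phase. The last one delivers a barrier that comes to 19.2 kcal/mol above the separated molecules, in electronic energy at ωB97M-V/def2-TZVP//B3LYP-D3(BJ)/def2-SVP in the gas phase.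

That leaves the two ends of the step, and I keep the order of levels. My reference here is a 4.1 kcal/mol reaction energy between the separate, relaxed molecules of the two sides, in electronic energy at B3LYP-D3(BJ)/def2-SVP in the gas phase. Beside it I write a 3.1 kcal/mol reaction energy between the separate, relaxed molecules of the two sides, in electronic energy at B3LYP-D3(BJ)/6-31G(d)//B3LYP-D3(BJ)/def2-SVP in the gas phase. Then comes a -3.4 kcal/mol reaction energy between the separate, relaxed molecules of the two sides, in electronic energy at PBE0-D3(BJ)/def2-SVP//B3LYP-D3(BJ)/def2-SVP in the gas phase. The third single point delivers a 1.0 kcal/mol reaction energy between the separate, relaxed molecules of the two sides, in electronic energy at M06-2X/def2-TZVP//B3LYP-D3(BJ)/def2-SVP in the gas phase. The last one delivers a -1.9 kcal/mol reaction energy between the separate, relaxed molecules of the two sides, in electronic energy at ωB97M-V/def2-TZVP//B3LYP-D3(BJ)/def2-SVP in the gas phase.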